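In `C[c:9]1[n:3][n:5][n:4](-c2cccc(-c3cccc(Cl)c3)c2)[n:6]1>>C[C:9]#[N+:6][N-:4]c1cccc(-c2cccc(Cl)c2)c1.[N:3]#[N:5]` the bonds that have to be broken are C9-N3 and N4-N5, and no bond has to be made between atoms that start out unconnected. As drawn, from left to right, this step is a loss of dinitrogen from a 2-substituted tetrazole to a nitrile imine. The starting material is built on a five-membered ring of one carbon and four nitrogens, with the atoms running C9, N3, N5, N4, N6 and back to C9. C9 is the one ring carbon, and it carries a methyl group. N4 is the ring nitrogen that carries the substituent, and it stands between N5 and N6. That substituent is a phenyl ring bonded to N4, with a second phenyl ring at its meta position, and the second ring has a chlorine meta to the link between the two rings. Cutting C9-N3 and N4-N5 frees N3 and N5, which are bonded to each other, from the ring. They leave as dinitrogen, drawn with a triple bond between N5 and N3. The other product is an open chain: the methyl group on C9, a triple bond drawn from C9 to N6, and N4 at the end with the two-ring substituent. The drawing puts a formal positive charge on N6 and a formal negative charge on N4, in a molecule that is neutral overall. The starting ring is drawn with no formal charges. The zero of every barrier is the reactant at its lowest located minimum; no structure was relaxed in a solvent model: each such model acts on the gas-phase geometries as they are; barriers are told in electronic energy, at B3LYP-D3(BJ)/def2-SVP. This step's barrier is 39.0 kcal/mol in the gas phase and 39.9 kcal/mol in a conductor-like polarizable continuum model of acetonitrile, a shift of +0.9 kcal/mol with the change of medium. Taking the 274 counted steps of the class together, eight of ten shifts lie from +1.0 kcal/mol to +3.6 kcal/mol, around a median of +3.0 kcal/mol; this step is one of the counted; it lies below that span. As for a further step of this class, to get the barrier in the conductor-like model of acetonitrile, add 3.0 kcal/mol to the one in the gas phase; the margin on that is 2.0 kcal/mol, the farthest that the span runs from its median; that margin is on the change of medium alone; more than half of the median shift is margin here (2.0 kcal/mol of 3.0 kcal/mol): the direction carries to a further step, the size much less so. With this step's own numbers the rule reads 39.0 kcal/mol plus 3.0 kcal/mol, or 42.0 kcal/mol; in the conductor-like model of acetonitrile the calculation finds 39.9 kcal/mol, and that leaves 2.1 kcal/mol, outside the margin; without the 3.0 kcal/mol of the rule the gap is 0.9 kcal/mol, the smaller of the two: here the 3.0 kcal/mol takes the estimate further off.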